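Cyclopropyl member: `C[C:5]([CH3:7])=[CH:9]/[CH:3]=[N:6]/C1CC1>>C[C:5](=[CH2:7])/[CH:9]=[CH:3]\[NH:6]C1CC1`. Phenyl member: `C[C:5]([CH3:7])=[CH:9]/[CH:3]=[N:6]/c1ccccc1>>C[C:5](=[CH2:7])/[CH:9]=[CH:3]\[NH:6]c1ccccc1`. The two reactions shown share their class: either one, taken from left to right as drawn, is a [1,5] sigmatropic shift of hydrogen from a methyl group, cis to the imine carbon and facing the lone pair of nitrogen, to the nitrogen of a 1-azadiene, giving a dienamine.

Common to the two: the reacting chain C7, C5, C9, C3, N6, with H7 on C7 on the left-hand side. Each left-hand side is an imine in which C7 is a methyl carbon on C5, and each right-hand side is a dienamine with H7 on nitrogen. The cyclopropyl member and the phenyl member share one list of bond changes. H7-N6 is the new bond. H7-C7 is lost. C7-C5 rises to a double bond, which leaves C7 a methylene end. C9-C3 rises to a double bond. C5-C9 drops to a single bond. C3-N6 drops to a single bond.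

The one group that is changed is the substituent on N6: a cyclopropyl ring in the cyclopropyl member, a phenyl ring in the phenyl member. It stands directly on N6, an atom whose bonds change, on the left-hand side and on the right-hand side alike. One ring carbon carries the link to nitrogen, and the other ring atoms are further off. C7 lies at the opposite end of the chain from that group.

Which member has the lower, that is the more negative, reaction energy is said only for differences above 1.0 kcal/mol; what is compared throughout is the electronic reaction energy in the gas phase; right-hand side less left-hand side, taken between the reactant and the product, each at its lowest located minimum: that is either member's reaction energy; structures are not part of the comparison: reactants and products are those optimised at B3LYP-D3(BJ)/def2-SVP for both levels.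

For the reaction energy at B3LYP-D3(BJ)/def2-SVP the calculation returns 6.0 kcal/mol for the cyclopropyl member and 1.5 kcal/mol for the phenyl member; the phenyl member's reaction energy is the lower of the two, by 4.5 kcal/mol.

At B3LYP-D3(BJ)/def2-TZVP the cyclopropyl member shows a reaction energy of 6.5 kcal/mol, the phenyl member one of 1.7 kcal/mol; the phenyl member's reaction energy is the lower of the two, by 4.8 kcal/mol.

The phenyl member's reaction energy less the cyclopropyl member's equals the energy of an exchange on paper, in which the phenyl member's reaction runs forwards and the cyclopropyl member's backwards.

Putting B3LYP-D3(BJ)/def2-TZVP in place of B3LYP-D3(BJ)/def2-SVP shifts the cyclopropyl member's reaction energy by +0.5 kcal/mol and the phenyl member's by +0.2 kcal/mol: the difference goes from -4.5 kcal/mol to -4.8 kcal/mol, a change of 0.3 kcal/mol.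

From 46 reactions of this class 57 pairs were formed and counted: 0.2 kcal/mol is the median size of a difference's change, 0.3 kcal/mol that of a reaction energy's shift; in eight pairs out of ten the change is 0.8 kcal/mol or less; ranking is possible at B3LYP-D3(BJ)/def2-SVP for 50 pairs: at B3LYP-D3(BJ)/def2-TZVP the ranking comes out the same in 46, opposite in none, too close to call in 4; this pair was itself counted.

If the pair is a new one of this class, the difference at B3LYP-D3(BJ)/def2-SVP is kept as the estimate at B3LYP-D3(BJ)/def2-TZVP, with 0.8 kcal/mol either way covering eight cases out of ten; in 46 of the 50 ranked pairs the lower member stays the same; for a single reaction energy the median shift is 0.3 kcal/mol, above the difference's 0.2 kcal/mol yet under two times that; whether either level is right in itself, these counts do not say.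

In this pair the difference changes by 0.3 kcal/mol, within the rule's 0.8 kcal/mol; the phenyl member stays the lower member, at B3LYP-D3(BJ)/def2-SVP and at B3LYP-D3(BJ)/def2-TZVP.

How often such an estimate holds was counted on some computed cases of the class; for further cases it may hold less often.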